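`C[NH:3][CH:8](N)[N:6]=[C:4](N)N`

A: Take the ring of four atoms at the saddle point: N3, C4, N6 and C8. The step that runs through it is `C[NH:3][CH:8](N)[N:6]=[C:4](N)N>>C[NH:3][C:4](N)(N)/[N:6]=[CH:8]/N`.

B: Read me the left side. Where does each of those atoms sit?

A: C8 carries a hydrogen, an amino group and the methylamino nitrogen N3, and it is joined by a single bond to N6. N6 is double-bonded to C4, which bears two amino groups.

B: And the right side?

A: N3 now stands on C4, which still holds its two amino groups and has N6 on a single bond. C8 keeps its hydrogen and its amino group, and N6 is double-bonded to it. So the methylamino group has moved from one carbon to the other.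

B: Which bonds change, then?

A: N3-C4 forms and C8-N3 breaks. C4-N6 drops to a single bond. C8-N6 rises to a double bond.

B: Where was the geometry found?

A: The saddle point and the minima on both sides were optimised at B3LYP-D3(BJ)/def2-SVP. Each other level is a single point on those geometries.

B: That leaves two open questions. What does going to each of the other levels do to the barrier, and how high is the barrier at each?

A: A word on the count: barriers are counted from the minimum at the reactant end of the path; unless something else is named they are given in electronic energy, in the gas phase, at B3LYP-D3(BJ)/def2-SVP.

B: Start with the shifts, then. Which level comes first?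

A: Going from B3LYP-D3(BJ)/def2-SVP to B3LYP/def2-SVP//B3LYP-D3(BJ)/def2-SVP, in electronic energy in the gas phase, moves the barrier, counted from the minimum at the reactant end of the path, by 0.8 kcal/mol, which counts as about the same.

B: And the next level?

A: Going from B3LYP-D3(BJ)/def2-SVP to M06-2X/def2-TZVP//B3LYP-D3(BJ)/def2-SVP, in electronic energy in the gas phase, lowers the barrier, counted from the minimum at the reactant end of the path, by 1.1 kcal/mol.

B: The last one?

A: Going from B3LYP-D3(BJ)/def2-SVP to ωB97M-V/def2-TZVP//B3LYP-D3(BJ)/def2-SVP, in electronic energy in the gas phase, lowers the barrier, counted from the minimum at the reactant end of the path, by 2.4 kcal/mol.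

B: Now the barriers themselves, in the same order.

A: The barrier in electronic energy above the minimum at the reactant end of the path in the gas phase, always with the saddle point and the minima on both sides as optimised at B3LYP-D3(BJ)/def2-SVP, comes to 54.9 kcal/mol at B3LYP-D3(BJ)/def2-SVP, 55.6 kcal/mol at B3LYP/def2-SVP, 53.8 kcal/mol at M06-2X/def2-TZVP and 52.5 kcal/mol at ωB97M-V/def2-TZVP.

B: And the reaction energies, level by level?

A: The step comes with a 10.3 kcal/mol reaction energy in electronic energy between the minima at the two ends of the path at B3LYP-D3(BJ)/def2-SVP in the gas phase. Next stands a 10.3 kcal/mol reaction energy in electronic energy between the minima at the two ends of the path at B3LYP/def2-SVP//B3LYP-D3(BJ)/def2-SVP in the gas phase. The calculation then has an 8.7 kcal/mol reaction energy in electronic energy between the minima at the two ends of the path at M06-2X/def2-TZVP//B3LYP-D3(BJ)/def2-SVP in the gas phase. Last comes an 8.5 kcal/mol reaction energy in electronic energy between the minima at the two ends of the path at ωB97M-V/def2-TZVP//B3LYP-D3(BJ)/def2-SVP in the gas phase.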